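Start from the drawing: `[CH:4]#[N+:3][O-:7].C/[CH:2]=[N:5]/c1ccccc1>>C[C@@H:2]1[O:7][N:3]=[CH:4][N:5]1c1ccccc1`. As drawn, from left to right, this step is a 1,3-dipolar cycloaddition of a nitrile oxide to an imine.

What sits at the reacting atoms, then. The nitrile oxide is the bare one: C4 carries a single hydrogen and its triple bond to N3, N3 carries the formal positive charge, and O7, at the other end of the chain, carries the formal negative charge. There is no substituent on this partner at all. The imine has more to look at: C2 carries a hydrogen and a methyl group, N5 carries a phenyl group directly, and methyl and phenyl are drawn trans across the double bond between C2 and N5. No other group stands on or next to a reacting atom, and no bond of the phenyl ring or the methyl group changes.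

Now the bonds. Two bonds form, and the pairing is fixed by the drawing: the carbon end of the nitrile oxide goes to the nitrogen of the imine, giving the new bond C4-N5, and the oxygen end goes to the carbon of the imine, giving the new bond O7-C2. C4-N3 drops from a triple to a double bond. N5-C2 drops to a single bond.

New in the product is a five-membered ring running through C2, O7, N3, C4 and N5, and it carries no formal charges. C4 keeps its hydrogen and now bears the ring's one double bond, to N3. N5 now bears three single bonds, to C2, C4 and the phenyl group. C2 is now a stereocentre, bearing O7, N5, methyl and hydrogen, with one configuration drawn.

The geometries come from B3LYP-D3(BJ)/def2-SVP; the barriers, electronic energies in the gas phase, count from the separated molecules. 13.7 kcal/mol at M06-2X/def2-TZVP, 11.6 kcal/mol at ωB97M-V/def2-TZVP: this step's barrier moves by -2.1 kcal/mol between the two. Of its class 66 steps are computed alike: for them that move has a median of -2.7 kcal/mol, and eight of ten lie between -3.3 kcal/mol and -1.7 kcal/mol: this step lies inside that span. Add the class's median to a barrier at M06-2X/def2-TZVP: in eight of ten or more of these steps the sum lay within 1.0 kcal/mol of the barrier at ωB97M-V/def2-TZVP; on a next step of the class allow for as much. For this step too the sum came within the allowance: 11.0 kcal/mol, 0.6 kcal/mol from its barrier at ωB97M-V/def2-TZVP; without the median added the miss is 2.1 kcal/mol; this step is one of the 66 steps counted.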